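What could the forecaster see, and what could it not? It saw the structures on both sides of the arrow, the bonds that change, the level and the medium, and it saw no number of the calculation. A reader can start from the same place, with the step as drawn: `C[CH:8]=[N+:2]=[N-:4].C[C:9]#[C:1]c1ncco1>>C[C@@H:8]1[N:2]=[N:4][C:1](c2ncco2)=[C:9]1C`.

As drawn, from left to right, this step is a 1,3-dipolar cycloaddition of a diazo compound to an alkyne.

Partner A is `C[CH:8]=[N+:2]=[N-:4]`, which bears N2, N4 and C8, and partner B is `C[C:9]#[C:1]c1ncco1`, which bears C1 and C9.

Two bonds must form, C8-C9 and N4-C1, and the drawing gives the product a ring of five atoms: C8, N2, N4, C1 and C9. A methyl group stands on C8 and another on C9, and the oxazole ring stands on C1.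

What has to be known next? Three things: how the two new bonds share the work, how high the climb is, and where on the path the saddle point lies. The forecaster reasoned that C8 should be the nucleophilic end of the dipole and N4 the weaker bonding end. It expected the oxazole ring to take up negative charge at C1, so that C8 should attack C9 and N4 should then close onto C1. The forecaster concluded that the carbon-carbon bond should run ahead of the nitrogen-carbon bond. For the climb, the forecaster reasoned that this internal alkyne should be activated only in part, with a methyl group on one end and a heteroaryl ring on the other. It thought the methyl group on C8 should help by making the diazo carbon more nucleophilic. The forecaster inferred a single value for the barrier from these points. The forecaster judged that both new distances should still lie distant from their final values, and it concluded that the transition state should be early.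

None of that is a number yet, and structures alone cannot supply one. Unless the sentence names something else, read every energy as electronic energy at ωB97M-V/def2-TZVP on geometries from B3LYP-D3(BJ)/def2-SVP in the gas phase and every barrier as measured from the complex of the two partners.

Can one value be trusted on its own? The same stationary points can be read at several levels. With the saddle point and the minima on both sides kept as optimised at B3LYP-D3(BJ)/def2-SVP, the barrier in electronic energy above the complex of the two partners in the gas phase comes to 18.5 kcal/mol at B3LYP-D3(BJ)/def2-SVP, 18.3 kcal/mol at B3LYP-D3(BJ)/def2-TZVP, 20.9 kcal/mol at ωB97X-D/def2-SVP, 21.2 kcal/mol at ωB97X-D/def2-TZVP and 19.4 kcal/mol at ωB97M-V/def2-TZVP.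

The blind forecast of 17.0 kcal/mol for the barrier in electronic energy above the complex of the two partners at ωB97M-V/def2-TZVP//B3LYP-D3(BJ)/def2-SVP in the gas phase turned out 2.4 kcal/mol too low.

What does a surrounding medium do to that climb? Going from the gas phase to a conductor-like polarizable continuum model of acetonitrile at B3LYP-D3(BJ)/def2-SVP, in electronic energy, lowers the barrier, counted from the complex of the two partners, by 2.2 kcal/mol. The weaker medium comes next. Going from the gas phase to a conductor-like polarizable continuum model of toluene at B3LYP-D3(BJ)/def2-SVP, in electronic energy, lowers the barrier, counted from the complex of the two partners, by 1.1 kcal/mol.

And what waits at the other end of the path? The step closes with a -55.8 kcal/mol reaction energy at ωB97M-V/def2-TZVP//B3LYP-D3(BJ)/def2-SVP in the gas phase, in electronic energy, between the minima at the two ends of the path.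

Which pair of frontier orbitals stands nearer in energy? The gap from the HOMO of partner A to the LUMO of partner B at B3LYP-D3(BJ)/def2-SVP, 4.7 eV, is smaller than the gap from the HOMO of partner B to the LUMO of partner A at B3LYP-D3(BJ)/def2-SVP, 5.2 eV.

Any talk of charge or bond order needs a definition: the charges are IAO charges and the bond orders are of Wiberg's kind, in the IAO basis, at B3LYP-D3(BJ)/def2-SVP. Which way does charge pass at the saddle point? Between the partners, partner A has given up 0.15 e of charge at the transition state, and partner B has taken up 0.15 e of charge at the transition state.

Now the geometry, one new bond at a time. For the carbon-carbon contact, the optimised structure has C8-C9 measuring 2.21 Å at the transition state.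

The forecast of 2.20 Å for C8-C9 turned out 0.01 Å too short, which counts as a hit.

The nitrogen-carbon contact is the remaining distance to check, and the saddle point shows N4-C1 measuring 2.44 Å.

The forecast of 2.45 Å for N4-C1 turned out 0.01 Å too long, which counts as a hit.

For comparison, the finished ring has C8-C9 measuring 1.50 Å at the product end of the path and N4-C1 measuring 1.43 Å.

How much bonding do those distances carry? The saddle point has a C8-C9 bond order of 0.32 at the transition state and an N4-C1 bond order of 0.20. Within the starting frame it has a C8-N2 bond order of 1.29, a C9-C1 bond order of 2.43 and an N2-N4 bond order of 2.32.

What share of the whole change does that make? C8-C9 has made 32% of its change in bond order, and N4-C1 has made 18% of its change in bond order. The two forming bonds have made 25% of their change in bond order on average. The same structure has a synchronicity of 0.73 at the transition state. Does the path pause anywhere on the way? Along the path the bonds change in one stage.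

That leaves the place of the saddle point on the path.

The blind forecast that the transition state would be early holds: the saddle point is early.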